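Bonds to make in `C/[CH:5]=[CH:4]/[CH:1]=[CH2:7].c1cc(C[CH:8]=[O:2])ccn1>>C[C@H:5]1[CH:4]=[CH:1][CH2:7][C@@H:8](Cc2ccncc2)[O:2]1`: C7-C8 and C5-O2, and these two close the ring. In the same step C8-O2 drops to a single bond, C7-C1 drops to a single bond, C4-C5 drops to a single bond, and C1-C4 rises to a double bond.

That drawing is the methyl member, with the diene `[CH2:7]=[CH:1]/[CH:4]=[CH:5]/C`. The hydrogen member takes `[CH2:7]=[CH:1][CH:4]=[CH2:5]` in its place and keeps the same aldehyde, `[O:2]=[CH:8]Cc1ccncc1`. The one change: a methyl group or a hydrogen on C5. Note where it sits. C5 is itself a reacting atom, the diene end that gains the bond to O2. C7, at the other end of the diene, carries only hydrogens in both members.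

Open questions for later me. What does one group on a bond-forming atom do to the barrier? How far has each new bond come at the transition state? Where does the step end?

What follows is electronic energy at ωB97M-V/def2-TZVP on geometries from B3LYP-D3(BJ)/def2-SVP in the gas phase, with each barrier counted from the separated molecules, wherever nothing else is named. On the barrier, going from the hydrogen member to the methyl member lowers the barrier in electronic energy above the separated molecules at ωB97M-V/def2-TZVP//B3LYP-D3(BJ)/def2-SVP in the gas phase by 3.9 kcal/mol, from 23.7 kcal/mol to 19.8 kcal/mol.

Now the transition states. In both members the reacting atoms form a ring of six atoms, endo. The bond orders are of Wiberg's kind, in the IAO basis, at B3LYP-D3(BJ)/def2-SVP. Start with C5-O2, the new bond on the atom carrying the group, then take C7-C8 at the other end of the diene. How far has each come, member against member? The two members are about the same in the mean share of their change in bond order that the two forming bonds have made, the share of its change in bond order that C7-C8 has made and the share of its change in bond order that C5-O2 has made, all at the transition state.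

Next, inside the methyl member alone: which new bond has come further? At the transition state of the methyl member, C5-O2 is less advanced than C7-C8. And how evenly do the two bonds change? The synchronicity at the transition state of the hydrogen member, 0.83, is larger than that at the transition state of the methyl member, 0.74. As for the place of the saddle point on the path, the transition state is central in both members.

Then the end of the step, the rings `C[C@H]1C=CC[C@@H](Cc2ccncc2)O1` and `C1=CC[C@@H](Cc2ccncc2)OC1`. The reaction energy in electronic energy between the separate, relaxed molecules of the two sides at ωB97M-V/def2-TZVP//B3LYP-D3(BJ)/def2-SVP in the gas phase for the hydrogen member, -29.3 kcal/mol, is higher than that for the methyl member, -30.7 kcal/mol.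

For one more pair of barriers, the barrier in electronic energy above the separated molecules at B3LYP-D3(BJ)/def2-SVP in the gas phase for the hydrogen member, 17.4 kcal/mol, is higher than that for the methyl member, 13.8 kcal/mol.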